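Notes to self, reading the groups off `O=c1o[cH:6][cH:3][cH:9][c:7]1F.CS[C:2]#[C:4]C>>CS[C:2]1=[C:4](C)[C@:7]2(F)C(=O)O[C@H:6]1[CH:3]=[CH:9]2`. On the pyrone, C7 carries fluorine and stands next to the ring carbonyl carbon, while C6 carries one hydrogen and stands next to the ring oxygen. On the alkyne, C2 carries the methylthio group and C4 carries a methyl group. The step drawn here, read from left to right, is a Diels-Alder reaction of a 2-pyrone with an alkyne.

The pyrone is a six-membered ring of five carbons and one oxygen, with the carbonyl carbon bonded to that oxygen. The left side is these two separate molecules; the right side is one bicyclic molecule. New on the product side: C7-C4 forms, and C6-C2 forms. No bond is gone outright. C4-C2, a triple bond on the left, is a double bond on the right. Inside the old pyrone ring, C7-C9 drops to a single bond, C3-C6 drops to a single bond, and C9-C3 rises to a double bond. In the product, C7 holds fluorine, C4, C9 and the carbonyl carbon, and C6 holds its hydrogen, the ring oxygen, C3 and C2. C7 and C6 are the bridgeheads, joined by three two-atom bridges: C4 and C2, C9 and C3, and the carbon and oxygen of the ester group.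

The comparison is of electronic energies in the gas phase; the two levels differ in how the energy is computed, not in the structures: the geometries are those of B3LYP-D3(BJ)/def2-SVP; by reaction energy is meant the difference between the separate, relaxed molecules of the two sides. From B3LYP-D3(BJ)/def2-SVP to ωB97M-V/def2-TZVP this step's reaction energy goes from -38.8 kcal/mol to -41.3 kcal/mol; the shift is -2.5 kcal/mol. For this class (389 counted steps), the shift has its median at -2.1 kcal/mol; -3.2 kcal/mol to -1.2 kcal/mol holds eight of ten; this step, one of those counted, lies inside that span. For a further step in this class, the class's rule gives that step's reaction energy at ωB97M-V/def2-TZVP as the one at B3LYP-D3(BJ)/def2-SVP less 2.1 kcal/mol, allowing 1.1 kcal/mol (how far that span reaches from its median); it is the shift's spread that the margin measures: how near either level comes to the true value is another matter. For this step the rule yields -38.8 kcal/mol less 2.1 kcal/mol, that is -40.9 kcal/mol, where ωB97M-V/def2-TZVP gives -41.3 kcal/mol, 0.4 kcal/mol away, inside the margin.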